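`COC(=O)C[N+:7](=[CH2:1])[O-:4].CC(=O)O[CH:2]=[CH2:3]`

Five atoms make up the ring in which the bonds change: C1, N7 and O4 in one molecule, C2 and C3 in the other. The reaction as drawn is `COC(=O)C[N+:7](=[CH2:1])[O-:4].CC(=O)O[CH:2]=[CH2:3]>>COC(=O)C[N:7]1[CH2:1][CH2:3][C@@H:2](OC(C)=O)[O:4]1`. The step drawn here, read from left to right, is a 1,3-dipolar cycloaddition of a nitrone to an alkene.

The nitrone is `COC(=O)C[N+:7](=[CH2:1])[O-:4]`. C1 is a methylene carbon, joined by a double bond to N7. N7 carries the formal positive charge, and O4, bonded to N7, carries the formal negative charge. The third substituent on N7 is a methylene group bearing a methyl ester. The alkene is `CC(=O)O[CH:2]=[CH2:3]`. C3 is its methylene end, and C2 carries the acetoxy group and one hydrogen.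

The product is `COC(=O)C[N:7]1[CH2:1][CH2:3][C@@H:2](OC(C)=O)[O:4]1`. Its five ring atoms run N7, C1, C3, C2, O4 and back to N7. Two bonds form: C1-C3 and O4-C2. C1-N7 drops to a single bond, and C3-C2 drops to a single bond. The formal charges on N7 and O4 are gone from the drawing. C2 is now a stereocentre, with O4 and the acetoxy group both bonded to it. The ester group stays outside the ring, on the side chain of N7.

Each new bond joins an end of one molecule to an end of the other: C1 to C3, and O4 to C2. These two pairs of atoms are the ones to watch along the path. Unless something else is named, an energy here is an electronic energy at B3LYP-D3(BJ)/def2-SVP in the gas phase and a barrier is counted from the complex of the two partners. The bond orders are of Wiberg's kind, in the IAO basis.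

What are the lengths of C1-C3 and O4-C2 on the way up? The point at 23% of the stretch of the path in which the bonds change has an electronic energy at B3LYP-D3(BJ)/def2-SVP in the gas phase of 8.0 kcal/mol above the complex of the two partners, with 2.51 Å for C1-C3 (bond order 0.12), 2.43 Å for O4-C2 (0.11).

Where along the path does the transition state lie? The transition state is reached at 48% of the stretch of the path in which the bonds change. The transition state here is the endo one, with the acetoxy group as the reference.

How far have the two forming bonds changed at that place? At the transition state the two forming bonds stand, on average, at 36% of their change in bond order; under 40% counts as early and over 60% as late, so it is early; the per cent of the stretch measures something else, the place on the way. Along the path the bonds change in one stage.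

How high is that transition state? The calculation gives a 13.1 kcal/mol barrier at B3LYP-D3(BJ)/def2-SVP in the gas phase, in electronic energy, above the complex of the two partners. Beside it stands a 17.1 kcal/mol barrier at ωB97M-V/def2-TZVP//B3LYP-D3(BJ)/def2-SVP in the gas phase, in electronic energy, above the complex of the two partners.

And C1-C3 and O4-C2 on the other side of the transition state? The point at 97% of the stretch of the path in which the bonds change has an electronic energy at B3LYP-D3(BJ)/def2-SVP in the gas phase of 20.7 kcal/mol below the complex of the two partners, with 1.57 Å for C1-C3 (bond order 0.97), 1.59 Å for O4-C2 (0.86). The path goes on beyond the point at 97% of that stretch: the energy there is still 7.7 kcal/mol above the minimum at the product end of the path. The step as a whole has a reaction energy of -28.4 kcal/mol at B3LYP-D3(BJ)/def2-SVP in the gas phase, in electronic energy, between the minima at the two ends of the path.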